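`[H]/[N:3]=[C:4](\ON)[O:7][CH3:6]`

The ring of atoms in which the bonds change has four members at the saddle point, N3, C4, O7 and C6, and it belongs to this reaction: `[H]/[N:3]=[C:4](\ON)[O:7][CH3:6]>>NO[C:4]([NH:3][CH3:6])=[O:7]`. The steps classed with this one are steps that start from one molecule, taken from two public data sets and computed anew; they share one pattern of bonds with it: a carbon-nitrogen bond forms, a carbon-oxygen bond breaks, a carbon-oxygen single bond becomes a double bond and a carbon-nitrogen double bond becomes a single bond. Membership goes by the changing bonds and by which of them share an atom, not by what else the molecule bears; the largest member has 9 non-hydrogen atoms.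

The reactant `[H]/[N:3]=[C:4](/[O:7][CH3:6])ON` is a small open-chain molecule with six non-hydrogen atoms, built around the carbon C4, which bears no hydrogen. Three atoms are bonded to C4: the imine nitrogen N3 through a double bond, the methoxy oxygen O7 through a single bond, and a further oxygen through a single bond. That further oxygen carries an amino group, whose nitrogen bears two hydrogens. N3 bears one hydrogen and no other group. O7 links C4 to the methyl carbon C6, which has three hydrogens and no other neighbour. The methyl group changes its partner: C6-O7 breaks and C6-N3 forms, so the methyl group passes from oxygen to nitrogen. C4-O7 rises to a double bond, and C4-N3 drops to a single bond. The product `[CH3:6][NH:3][C:4](=[O:7])ON` has a carbonyl group at C4, with O7 as its oxygen, and N3 now bears the methyl group and one hydrogen.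

One level throughout, B3LYP-D3(BJ)/def2-SVP, gas phase, geometries and harmonic frequencies included; in this class one molecule passes through the saddle point; each barrier is taken from the minimum at the reactant end of the path. At absolute zero the vibrations still hold energy, the zero-point energy; its change up to the saddle point corrects the electronic barrier. In electronic energy the barrier is 56.0 kcal/mol, with zero-point energy 53.6 kcal/mol: this step's correction comes to -2.4 kcal/mol. 46 of this class's steps give a median correction of -2.1 kcal/mol; their middle four fifths span -3.1 kcal/mol to -1.1 kcal/mol; the step told here lies inside that range. Taking 2.1 kcal/mol off the electronic barrier of each of these steps gave the one with zero-point energy to within 1.0 kcal/mol in at least four cases in five: the margin to keep. 56.0 kcal/mol less 2.1 kcal/mol leaves 53.9 kcal/mol; computed: 53.6 kcal/mol; the gap, 0.3 kcal/mol, lies inside the margin.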